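How high is the barrier for this step, and how far downhill does it run? Any answer opens with the drawing.

`[Cu:4]<-1(<-[P:2](C)(C)C)([B:5]2OC(C)(C(O2)(C)C)C)<-[CH:3](=[CH2:1]1)CN1c2c(ccc(c2)C(F)(F)F)SC(C)(C1=O)C>>[Cu:4](<-[P:2](C)(C)C)[C@@H:3](CN1C(=O)C(Sc2c1cc(cc2)C(F)(F)F)(C)C)[CH2:1][B:5]1OC(C)(C)C(O1)(C)C`

Arrows in the drawing mark ligand atoms that lend electrons to the metal, and arrows from neighbouring carbons stand together for one side-on hold. At the start Cu4 carries trimethylphosphine, and the same metal carries a pinacol boryl group through B5, whose oxygens close a five-membered ring. C1 and C3 form the alkene held side-on on Cu4: C1 is its end carbon, a methylene, and C3 carries a methylene that leads to the nitrogen of a six-membered lactam ring. That ring also contains sulfur and a carbon with two methyl groups, and it is fused to a benzene ring bearing a trifluoromethyl group. The step is the shift of a boryl group from copper to the end carbon of a bound alkene. In the drawing C1-B5 forms while Cu4-B5 and Cu4-C1 break. Geometries and energies were obtained with a neural network potential named OrbMol v2; OrbMol v2 was fitted to ωB97M-V/def2-TZVPD, and a small network trained at this level on like steps corrected geometries and energies alike. All three points were computed with paired spins, as a singlet. No other reactive group of the molecule was tested, and the direction of addition was set by the drawing and not chosen by the calculation, and the direction with Cu4 on C1 is not told here.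

The forecaster saw the drawing, the kind of step, the method and a note on the starting form, and no number. The forecaster noted that the alkene already sat side-on on the copper, so the barrier had to cover the migration alone. It reasoned that the empty p orbital on B5 would take electron density from C1, an unhindered end carbon, and judged the cyclic saddle point early and polarised. It expected the single phosphine, small and a good donor, to keep copper electron-rich without crowding it, and it placed the pinacol methyls away from C1 and the ring-bearing arm on C3, the carbon that ends on copper. It reasoned that the electron-withdrawing nitrogen arm helped a little, yet it still treated the alkene as unactivated and expected a moderate barrier. The forecaster judged the step strongly downhill, as a weak alkene hold and a copper-boron bond gave way to a strong carbon-boron bond and a copper-alkyl bond while copper relaxed from a crowded triangle to a linear shape. It counted on little from any weak contact with the carbonyl or a boron oxygen in the product. It concluded that an early, downhill step would stretch Cu4-B5 only a little at the transition state and leave C1-B5 long.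

The scale is gas-phase electronic energy, from the first minimum. The step has a barrier that comes to 12.1 kcal/mol. The path started from a single initial conformer. The step ends 19.1 kcal/mol below its start, which leaves an activation barrier of 31.2 kcal/mol for the way back. The guess for the barrier, 11.0 kcal/mol, ended up 1.1 kcal/mol too low, and the guess for end minus start, -24.0 kcal/mol, lay 4.9 kcal/mol too low.

The geometry comes next, beginning with the bond to boron. Cu4-B5 moves from 2.03 Å before the step to 2.06 Å at the saddle point. On Cu4-B5 at the transition state the forecaster gave 2.14 Å, which is 0.08 Å too long. No length is given for C1-B5 at the transition state, where the method is less certain. C1-B5 is 1.56 Å after the step. Cu4-C1 is 2.04 Å before the step, 1.99 Å at the transition state and 3.05 Å after the step. The lengths then follow the old alkene and the metal. C3-C1 moves from 1.38 Å through 1.48 Å at the saddle point to 1.56 Å. At the saddle point Cu4-C3 reads 2.00 Å; it is 2.10 Å before the step and 1.97 Å after the step. Cu4-P2 passes from 2.25 Å before the step to 2.17 Å at the saddle and to 2.22 Å after the step.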